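`COC(=O)C[NH2+:5][BH3-:7].CC(=O)OC[CH:8]=[O:1]`

What can be read off the drawings before any energy is known? Both reactions start from `COC(=O)C[NH2+:5][BH3-:7]`, where H7 sits on boron B7 and H5 on nitrogen N5. The partner is an aldehyde with carbonyl carbon C8 and oxygen O1: `CC(=O)OC[CH:8]=[O:1]` in the acetoxymethyl member, `CCC[CH:8]=[O:1]` in the propyl member. The reaction as drawn is `COC(=O)C[NH2+:5][BH3-:7].CC(=O)OC[CH:8]=[O:1]>>COC(=O)C[NH:5][BH2:7].CC(=O)OC[CH2:8][OH:1]`. In it, H7-C8 and H5-O1 form, while B7-H7 and H5-N5 break. The one change is the group on C8, an atom that gains a bond. Both groups reach C8 through a methylene; in the acetoxymethyl group an ester oxygen sits on that methylene.

What should that change do to the barrier? The forecaster reasoned that the barrier would depend mainly on how strongly C8 attracts the incoming hydride. A propyl chain would push a little electron density toward C8, and the acetoxymethyl group should pull density away through its oxygen. The forecaster expected the acetoxymethyl member to have the lower barrier and named a size for the gap.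

Unless the sentence names something else, read every energy as electronic energy at ωB97M-V/def2-TZVP on geometries from B3LYP-D3(BJ)/def2-SVP in the gas phase and every barrier as measured from the separated molecules. On the order of the two members, the blind forecast that the acetoxymethyl member would have the lower barrier holds: the barrier in electronic energy above the separated molecules at ωB97M-V/def2-TZVP//B3LYP-D3(BJ)/def2-SVP in the gas phase for the propyl member, 6.0 kcal/mol, is higher than that for the acetoxymethyl member, 4.0 kcal/mol. In the calculation, the barrier in electronic energy above the separated molecules at ωB97M-V/def2-TZVP//B3LYP-D3(BJ)/def2-SVP in the gas phase of the propyl member lies 2.0 kcal/mol above that of the acetoxymethyl member. The blind forecast of 2.0 kcal/mol for the gap by which the acetoxymethyl member would lie below the other, both barriers taken in electronic energy above the separated molecules at ωB97M-V/def2-TZVP//B3LYP-D3(BJ)/def2-SVP in the gas phase, came out exactly right, which counts as a hit.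

A gap alone leaves open what happens at each transition state, so what has to be known next is how far each bond has come. Charges are IAO charges and bond orders are Wiberg bond orders in the IAO basis, at B3LYP-D3(BJ)/def2-SVP. The transition state is early in both members.

Start with H7, the hydrogen arriving at the carbon that bears the changed group. B7-H7 and H7-C8 are about equally far along at the transition state of the acetoxymethyl member, and at the transition state of the propyl member, B7-H7 and H7-C8 are about equally far along.

And H5, moving between N5 and O1? At the transition state of the acetoxymethyl member, H5-O1 and H5-N5 are about equally far along. How do the two hydrogens compare? At the transition state of the acetoxymethyl member, B7-H7 is further along than H5-N5, and at the transition state of the propyl member, H5-N5 is less advanced than B7-H7.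

Is any of this different from one member to the other? The two members are about the same in the share of its change in bond order that H5-O1 has made, the share of its change in bond order that H7-C8 has made, the share of its change in bond order that H5-N5 has made, the share of its change in bond order that B7-H7 has made, the charge on H5, the charge on N5, the charge on H7 and the charge on O1, all at the transition state.

Two charges remain, on the atoms at either end of the path of H7. The charge on B7 at the transition state of the propyl member, -0.18 e, is more negative than that at the transition state of the acetoxymethyl member, -0.15 e. The carbon C8 carries a charge of 0.16 e on C8 at the transition state of the acetoxymethyl member, against a charge of 0.18 e on C8 at the transition state of the propyl member.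

Where does each step end? The reaction energy in electronic energy between the separate, relaxed molecules of the two sides at ωB97M-V/def2-TZVP//B3LYP-D3(BJ)/def2-SVP in the gas phase for the propyl member, -20.0 kcal/mol, is higher than that for the acetoxymethyl member, -24.3 kcal/mol.

One last question: does the order of the two barriers hang on the level? The barrier in electronic energy above the separated molecules at B3LYP-D3(BJ)/def2-SVP in the gas phase for the acetoxymethyl member, -3.7 kcal/mol, is lower than that for the propyl member, -0.6 kcal/mol.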